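Start with the drawing: `COC[C@@]1(C(=O)OC)C[C@H:7]2[N:5]=[N:4][C@@H:8]1[CH:1]=[N:9]2>>COC[C@@]1(C(=O)OC)C[CH:7]=[N:9][CH:1]=[CH:8]1.[N:4]#[N:5]`. What sits on the reacting atoms, and what sits next to them? C1, C7 and C8 each carry one hydrogen, and N4, N5 and N9 carry none. C8 is bonded to a quaternary carbon that bears the ester group and the methoxymethyl group, and a ring methylene joins that same carbon to C7. Now put an ethyl group where the methoxymethyl group stands, and you have the other member, `CC[C@]1(C(=O)OC)C[C@H:7]2[N:9]=[CH:1][C@@H:8]1[N:4]=[N:5]2`. That is the one change. It sits on a carbon that keeps all its bonds, next to C8.

What has to happen to these molecules? C8-N4 breaks, N5-C7 breaks, and N4 leaves with N5 as dinitrogen. C7-N9 rises to a double bond, C8-C1 rises to a double bond, N4-N5 rises to a triple bond, and N9-C1 drops to a single bond. The product keeps one six-membered ring, and the quaternary carbon still bears both of its groups.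

What would you predict from the drawing alone? The forecaster pictured a cyclic transition state with the electron shifts spread around the ring. A remote inductive difference between the two groups should then move the barrier very little. The forecaster reasoned that the ether oxygen might make a weak contact with ring hydrogens in the reactant. That contact would favour the starting minimum slightly over the transition state, and it would nudge the methoxymethyl barrier upward. The forecaster expected the two barriers to come out about the same, with ethyl a hair below methoxymethyl.

Read every energy as electronic energy at ωB97M-V/def2-TZVP on geometries from B3LYP-D3(BJ)/def2-SVP in the gas phase unless the sentence names something else, and every barrier as measured from the reactant at its lowest located minimum. Now the two barriers. The blind forecast that the two barriers would come out about the same does not hold: the barrier in electronic energy above the reactant at its lowest located minimum at ωB97M-V/def2-TZVP//B3LYP-D3(BJ)/def2-SVP in the gas phase for the ethyl member, 11.5 kcal/mol, is lower than that for the methoxymethyl member, 14.3 kcal/mol. How wide is the gap? The barrier in electronic energy above the reactant at its lowest located minimum at ωB97M-V/def2-TZVP//B3LYP-D3(BJ)/def2-SVP in the gas phase of the methoxymethyl member lies 2.8 kcal/mol above that of the ethyl member. The blind forecast of 0.4 kcal/mol for the gap between the two barriers in electronic energy above the reactant at its lowest located minimum at ωB97M-V/def2-TZVP//B3LYP-D3(BJ)/def2-SVP in the gas phase came out 2.4 kcal/mol too small.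

Go on to the transition states, where you have two bonds to ask about. C8 stands next to the changed carbon, so begin with C8-N4 and then take N5-C7. How long are they in the methoxymethyl member? C8-N4 at the transition state of the methoxymethyl member, 1.87 Å, is longer than N5-C7, 1.79 Å. And in the ethyl member? C8-N4 at the transition state of the ethyl member, 1.86 Å, is longer than N5-C7, 1.80 Å.

How far has each bond come? By bond order is meant the Wiberg bond order in the IAO basis, at B3LYP-D3(BJ)/def2-SVP. The two members are about the same in the C8-N4 distance, the N5-C7 distance, the share of its change in bond order that C8-N4 has made and the share of its change in bond order that N5-C7 has made, all at the transition state. Take each member on its own now. At the transition state of the methoxymethyl member, C8-N4 and N5-C7 are about equally far along. C8-N4 and N5-C7 are about equally far along at the transition state of the ethyl member. Where on the path do these saddle points stand? The transition state is early in both members.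

And where does the step end? The reaction energy in electronic energy between the separate, relaxed molecules of the two sides at ωB97M-V/def2-TZVP//B3LYP-D3(BJ)/def2-SVP in the gas phase for the ethyl member, -34.0 kcal/mol, and that for the methoxymethyl member, -33.8 kcal/mol, are about the same. Finally, look at the pair of barriers once more: the barrier in electronic energy above the reactant at its lowest located minimum at B3LYP-D3(BJ)/def2-SVP in the gas phase for the ethyl member, 8.1 kcal/mol, is lower than that for the methoxymethyl member, 9.8 kcal/mol.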